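Groups at the reacting atoms in `[CH:2]#[N+:1][NH-:8].C[C:7](C)=[CH:4]C#N>>C[C:7]1(C)[CH:2]=[N:1][NH:8][C@@H:4]1C#N`: two methyl groups on C7, a cyano group and one hydrogen on C4, one hydrogen on C2, one hydrogen on N8. The step drawn here, read from left to right, is a 1,3-dipolar cycloaddition of a nitrile imine to an alkene.

The left-hand molecule, `[CH:2]#[N+:1][NH-:8]`, is a chain of three heavy atoms, C2, N1 and N8, with a hydrogen at each end and no other substituent. N1, the middle atom, bears neither hydrogen nor group. As drawn, C2 is joined to N1 by a triple bond, N1 carries a formal plus charge and N8 a formal minus charge, so the molecule is neutral overall. The other molecule, `C[C:7](C)=[CH:4]C#N`, has its double bond between C7 and C4. C7 has no hydrogen at all, and its two remaining positions are taken by the methyl groups. The cyano group on C4 is a spectator in the drawing: it stays on C4 from left to right, and the methyl groups stay on C7.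

The pairing as drawn: the carbon end of the chain meets the carbon with the methyl groups, and the nitrogen end meets the carbon with the cyano group. Two bonds form, C2-C7 and N8-C4. C7-C4 drops to a single bond, and C2-N1 goes from triple as drawn to double. The formal charges on N1 and N8 are gone on the right-hand side.

What is new in `C[C:7]1(C)[CH:2]=[N:1][NH:8][C@@H:4]1C#N`: a five-membered ring holding all five reacting atoms, with C7 now bonded to four carbons and C4 a stereocentre, drawn with one configuration.

Counted from the separated molecules; in this class two molecules meet at the saddle point; all at B3LYP-D3(BJ)/def2-SVP in the gas phase, the geometries and harmonic frequencies too. Added here is the change in zero-point energy, the energy that a molecule's vibrations keep even at absolute zero. In electronic energy 5.1 kcal/mol, with zero-point energy 6.6 kcal/mol: this reaction's correction comes to +1.5 kcal/mol. Over 176 counted reactions of the class: a median of +1.4 kcal/mol, +0.8 kcal/mol to +1.6 kcal/mol for four in five. Among these reactions a correction of +1.4 kcal/mol brought the electronic barrier to the one with zero-point energy, within a margin of 0.6 kcal/mol, in at least four cases in five. 5.1 kcal/mol plus 1.4 kcal/mol makes 6.5 kcal/mol; computed: 6.6 kcal/mol; the gap, 0.1 kcal/mol, lies inside the margin.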